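In `C=[C:1]=[C:7](O)[NH:4][CH2:8][CH2:9]C` the central allene carbon C1 is doubly bonded to a terminal methylene group on one side and to C7 on the other. C7 carries a hydroxyl group and the nitrogen N4, which bears one hydrogen and a propyl chain that starts at C8 and continues through C9 to a methyl end. In the product `C=[C:1](/[C:7](O)=[NH+:4]\[CH2-:8])[CH2:9]C` the ethyl fragment that begins at C9 sits on C1, and C8 stays on N4 as a methylene end drawn with a negative formal charge, next to a nitrogen drawn with a positive one. Reading the two structures against each other, C9-C1 forms and C8-C9 breaks in the same step. The bond C7-C1, drawn double in the reactant, drops to a single bond, and the double bond drawn from C7 now runs to N4. An ethyl group thus leaves one carbon and arrives at another that is three bonds away along the chain C8, N4, C7, C1. The saddle point of this migration and the minima on both sides of it were optimised at B3LYP-D3(BJ)/def2-SVP in the gas phase, and the other levels are single points on those structures. How high is the barrier of such a shift of a carbon group, and by how much does the number differ when another level evaluates the same stationary points? As a convention, energies are given in electronic energy at B3LYP-D3(BJ)/def2-SVP in the gas phase, unless something else is named, and a barrier is counted from the minimum at the reactant end of the path. The shifts come before the barriers themselves. For one of the two further levels, in electronic energy in the gas phase, the change from B3LYP-D3(BJ)/def2-SVP to M06-2X/def2-TZVP//B3LYP-D3(BJ)/def2-SVP raises the barrier, counted from the minimum at the reactant end of the path, by 4.4 kcal/mol. For the other one, in electronic energy in the gas phase, the change from B3LYP-D3(BJ)/def2-SVP to ωB97M-V/def2-TZVP//B3LYP-D3(BJ)/def2-SVP raises the barrier, counted from the minimum at the reactant end of the path, by 4.8 kcal/mol. As for the heights themselves, with the saddle point and the minima on both sides kept as optimised at B3LYP-D3(BJ)/def2-SVP, the barrier in electronic energy above the minimum at the reactant end of the path in the gas phase comes to 68.0 kcal/mol at B3LYP-D3(BJ)/def2-SVP, 72.3 kcal/mol at M06-2X/def2-TZVP and 72.7 kcal/mol at ωB97M-V/def2-TZVP.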